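`C[N+:10](=[CH2:8])[CH-:5]/[C:7](C)=[C:4](/C(F)(F)F)[CH3:6]`

Two bonds go on the board, H6-C8 to make and H6-C6 to break, and the step as drawn is `C[N+:10](=[CH2:8])[CH-:5]/[C:7](C)=[C:4](/C(F)(F)F)[CH3:6]>>C[N:10]([CH3:8])/[CH:5]=[C:7](/C)[C:4](C(F)(F)F)=[CH2:6]`. As drawn, from left to right, this step is a [1,6] shift of hydrogen from a methyl group, cis to the dipole on the far carbon of the vinyl group, to the methylene end of a vinyl azomethine ylide, giving an N-methyl-1-aminodiene.

Let us read the left side atom by atom. N10 carries a methyl group, a double bond to C8 and a single bond to C5. It bears the positive formal charge, and C5 bears the negative one. C5 is bonded to C7, C7 carries a methyl group and a double bond to C4, and C4 holds the trifluoromethyl group and the methyl carbon C6. H6 is the hydrogen on C6 that we move to C8.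

Now the right side. C6-C4 rises to a double bond, and C7-C5 rises to a double bond as well. C4-C7 drops to a single bond, and N10-C8 drops to a single bond. The product as drawn carries no formal charge.

The saddle point and the minima on both sides are optimised at B3LYP-D3(BJ)/def2-SVP, and every other level is a single point on those geometries. Two questions stand open. How high is the barrier to carrying H6 from C6 to C8? And how far does that number differ from one level to the next?

What follows is electronic energy at B3LYP-D3(BJ)/def2-SVP in the gas phase, with each barrier counted from the reactant at its lowest located minimum, wherever nothing else is named. The calculation gives a barrier of 3.3 kcal/mol above the reactant at its lowest located minimum, in electronic energy at B3LYP-D3(BJ)/def2-SVP in the gas phase. On the same structures we write down a barrier of 5.6 kcal/mol above the reactant at its lowest located minimum, in electronic energy at B3LYP-D3(BJ)/def2-TZVP//B3LYP-D3(BJ)/def2-SVP in the gas phase. Beside it goes a barrier of 6.6 kcal/mol above the reactant at its lowest located minimum, in electronic energy at M06-2X/def2-TZVP//B3LYP-D3(BJ)/def2-SVP in the gas phase. The third single point brings a barrier of 6.6 kcal/mol above the reactant at its lowest located minimum, in electronic energy at ωB97M-V/def2-TZVP//B3LYP-D3(BJ)/def2-SVP in the gas phase.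

Now the reaction energies, taken in the same order. We begin with the level of the geometries and a reaction energy of -21.1 kcal/mol between the reactant and the product, each at its lowest located minimum, in electronic energy at B3LYP-D3(BJ)/def2-SVP in the gas phase. The first single point brings a reaction energy of -19.5 kcal/mol between the reactant and the product, each at its lowest located minimum, in electronic energy at B3LYP-D3(BJ)/def2-TZVP//B3LYP-D3(BJ)/def2-SVP in the gas phase. The second brings a reaction energy of -22.4 kcal/mol between the reactant and the product, each at its lowest located minimum, in electronic energy at M06-2X/def2-TZVP//B3LYP-D3(BJ)/def2-SVP in the gas phase. The third brings a reaction energy of -23.8 kcal/mol between the reactant and the product, each at its lowest located minimum, in electronic energy at ωB97M-V/def2-TZVP//B3LYP-D3(BJ)/def2-SVP in the gas phase.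

Back to the barrier, which we now set against the geometry's own level. From B3LYP-D3(BJ)/def2-SVP to B3LYP-D3(BJ)/def2-TZVP//B3LYP-D3(BJ)/def2-SVP the barrier, counted from the reactant at its lowest located minimum, rises by 2.3 kcal/mol; both barriers are in electronic energy in the gas phase. Next on the board, from B3LYP-D3(BJ)/def2-SVP to M06-2X/def2-TZVP//B3LYP-D3(BJ)/def2-SVP the barrier, counted from the reactant at its lowest located minimum, rises by 3.3 kcal/mol; both barriers are in electronic energy in the gas phase. And for the third single point, from B3LYP-D3(BJ)/def2-SVP to ωB97M-V/def2-TZVP//B3LYP-D3(BJ)/def2-SVP the barrier, counted from the reactant at its lowest located minimum, rises by 3.3 kcal/mol; both barriers are in electronic energy in the gas phase.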